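`C/[CH:5]=[CH:7]/CC#N.N#Cc1ccc([C:1](=[O:4])[O:3][OH:10])cc1>>C[C@H:5]1[C@H:7](CC#N)[O:10]1.N#Cc1ccc([C:1]([OH:4])=[O:3])cc1`

`C/[CH:5]=[CH:7]/C.N#Cc1ccc([C:1](=[O:4])[O:3][OH:10])cc1>>C[C@@H:5]1[C@@H:7](C)[O:10]1.N#Cc1ccc([C:1]([OH:4])=[O:3])cc1`

The pair shown is made of two reactions of a single class: from left to right as drawn, an epoxidation of an alkene by a peracid (the Prilezhaev reaction) each time.

One group separates the two reactions: the methyl on C7 in the methyl member is a cyanomethyl in the cyanomethyl member, with a cyano group in place of one hydrogen of that methyl. On the left-hand side of each reaction stand two molecules: an alkene with its double bond between C5 and C7, and a peracid whose aromatic ring carries a cyano group of its own. In the peracid, C1 bears the carbonyl oxygen O4 and the chain O3, O10, H10. The right-hand side also holds two molecules: an epoxide, a three-membered ring with one oxygen in it, and a carboxylic acid. The same bonds change in both members. The right-hand side has C5-O10, C7-O10 and H10-O4, three bonds absent from the left-hand side. Gone are O10-H10 and O10-O3. O10 belongs to the peracid on the left and bridges C5 and C7 on the right. C5-C7 drops to a single bond, C1-O4 drops to a single bond, and O3-C1 rises to a double bond. The changed group stands directly on C7, an atom whose bonds change: on an alkene carbon on the left-hand side, on a ring carbon on the right-hand side. In the cyanomethyl member, its methylene carbon is bonded to C7, and its cyano group stands on that methylene carbon, two bonds from C7.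

A reaction energy is, for both members, the difference between the separate, relaxed molecules of the two sides, left-hand side subtracted from right-hand side; what is compared throughout is the electronic reaction energy in the gas phase; structures are not part of the comparison: reactants and products are those optimised at B3LYP-D3(BJ)/def2-SVP for both levels; a difference of 1.0 kcal/mol or less is too close to call; above that, the lower reaction energy is the more negative or less positive one.

For the reaction energy at M06-2X/def2-TZVP the calculation returns -55.5 kcal/mol for the cyanomethyl member and -56.7 kcal/mol for the methyl member, so that the methyl member lies 1.2 kcal/mol lower.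

At ωB97M-V/def2-TZVP the reaction energy of the cyanomethyl member is -52.6 kcal/mol and that of the methyl member -53.6 kcal/mol: too close to call, the difference being 1.0 kcal/mol.

The difference, the methyl member's reaction energy less the cyanomethyl member's, is what a formal exchange would cost or give: the methyl member's reaction forwards together with the cyanomethyl member's backwards.

As the level changes, the cyanomethyl member's reaction energy shifts by +2.9 kcal/mol, the methyl member's by +3.1 kcal/mol; the difference was -1.2 kcal/mol and becomes -1.0 kcal/mol: a change of 0.2 kcal/mol.

From 412 reactions of this class 570 pairs were formed and counted: 0.1 kcal/mol is the median size of a difference's change, 3.1 kcal/mol that of a reaction energy's shift; in eight pairs out of ten the change is 0.4 kcal/mol or less; ranking is possible at M06-2X/def2-TZVP for 315 pairs: at ωB97M-V/def2-TZVP the ranking comes out the same in 292, opposite in none, too close to call in 23; that count includes this pair.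

Looking ahead to the next pair of this class, no correction is applied: the difference at M06-2X/def2-TZVP is taken over at ωB97M-V/def2-TZVP, and eight times out of ten that misses by 0.4 kcal/mol or less; the ranking is kept in 292 of 315 ranked pairs; for a single reaction energy the median shift is 3.1 kcal/mol, two times the difference's 0.1 kcal/mol or more; the 0.4 kcal/mol reflects how the differences scatter, not how accurate either level is.

The rule, applied to this pair, misses by 0.2 kcal/mol, within the 0.4 kcal/mol allowed; the methyl member lies lower at M06-2X/def2-TZVP, while at ωB97M-V/def2-TZVP no lower member can be named.

How often such an estimate holds was counted on some computed cases of the class; for further cases it may hold less often.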